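The forecaster's first thought, looking at `[H]/N=[CH:2]/[O:3][CH2:1][CH:6]=[O:5]`, was that six atoms should close into a ring: C2, H2, O5, C6, C1 and O3. Let us draw that on the board. H2 sits on C2, the carbon that also carries the imine nitrogen and O3. O3 is joined to the methylene carbon C1, and C1 is joined to the aldehyde carbon C6, which carries O5. The products are `[OH:5][CH:6]=[CH2:1]` and `N=[C:2]=[O:3]`. Reading the two sides against each other, O5-H2 forms, C2-H2 breaks and O3-C1 breaks.

Now the reasoning toward the barrier. The forecaster argued that C2 already has its double bond to nitrogen, so that the departure of H2 would leave a cumulated carbon with two strong double bonds. It reasoned that this stable fragment should bring the barrier below that of an ordinary ester fragmentation. The forecaster judged the aldehyde oxygen an adequate acceptor for the hydrogen, and it thought that the hydrogen shift would be the more demanding part of the process.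

On the geometry, the forecaster expected the bond changes to run roughly synchronously. O3-C1 should be stretched yet still partly intact, and O5-H2 should be partly made, with H2 expected about midway between C2 and O5. From that the forecaster concluded that the transition state would be central.

We turn to the optimised structures and begin with the hydrogen. At the start we have a C2-H2 distance of 1.11 Å at the reactant end of the path. At the saddle point the calculation finds a C2-H2 distance of 1.26 Å at the transition state and an O5-H2 distance of 1.34 Å. On that oxygen-hydrogen contact, the forecast of 1.30 Å for O5-H2 was 0.04 Å too short, which counts as a hit.

The next bond on the board is the one between the ether oxygen and the methylene carbon. It begins with an O3-C1 distance of 1.40 Å at the reactant end of the path, and the saddle point has an O3-C1 distance of 2.03 Å at the transition state. The forecast of 2.05 Å for O3-C1 was 0.02 Å too long, which counts as a hit.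

How far have the bonds come? A convention is needed here: bond orders are Wiberg bond orders in the IAO basis and charges are IAO charges, at B3LYP-D3(BJ)/def2-SVP. With that settled, O5-H2 has made 40% of its change in bond order at the transition state, and C2-H2 has made 40% of its change in bond order. For the heavy-atom bond, O3-C1 has made 59% of its change in bond order. Over the set, on average the three forming and breaking bonds stand at 46% of their change in bond order. As for where the saddle point lies on the path, the blind forecast that the transition state would be central holds: this is a central transition state.

What moves at the top of the path? The structure has a single imaginary frequency of 1095i cm-1, and in it O5-H2 makes up 53% of the stretching of the three forming and breaking bonds in the imaginary mode, while C2-H2 makes up 44% of the stretching of the three forming and breaking bonds in the imaginary mode.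

What remains is the height, and again we fix our terms: energies are given in electronic energy at ωB97M-V/def2-TZVP//B3LYP-D3(BJ)/def2-SVP in the gas phase, unless something else is named, and a barrier is counted from the minimum at the reactant end of the path. The products lie at a -12.6 kcal/mol reaction energy in electronic energy between the minima at the two ends of the path at ωB97M-V/def2-TZVP//B3LYP-D3(BJ)/def2-SVP in the gas phase. For the climb to the six-membered ring of reacting atoms we obtain a barrier in electronic energy above the minimum at the reactant end of the path at ωB97M-V/def2-TZVP//B3LYP-D3(BJ)/def2-SVP in the gas phase that comes to 68.8 kcal/mol. Against this value, the blind forecast of 42.0 kcal/mol for the barrier in electronic energy above the minimum at the reactant end of the path at ωB97M-V/def2-TZVP//B3LYP-D3(BJ)/def2-SVP in the gas phase was 26.8 kcal/mol too low.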